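`O=C1CC[N+:4](=[CH2:2])[N-:7]1.C[Si](C)(C)[C:9]#[CH:8]>>C[Si](C)(C)[C:9]1=[CH:8][N:7]2C(=O)CC[N:4]2[CH2:2]1`

`O=C1CC[N+:4](=[CH2:2])[N-:7]1.FC(F)(F)c1ccc([C:9]#[CH:8])cc1>>O=C1CC[N:4]2[CH2:2][C:9](c3ccc(C(F)(F)F)cc3)=[CH:8][N:7]12`

Each of the two reactions drawn here, read from left to right, is a 1,3-dipolar cycloaddition of an azomethine imine to an alkyne.

The azomethine imine is the same in both reactions: a five-membered ring of a carbonyl carbon, two methylene carbons and two nitrogens. N7 is bonded to the carbonyl carbon and carries a formal negative charge; N4 carries a formal positive charge and an exocyclic double bond to the methylene carbon C2. The partner is in each case a terminal alkyne, with C8 bearing hydrogen and C9 bearing the substituent. The bond changes are also shared: in the trimethylsilyl member and in the 4-(trifluoromethyl)phenyl member alike, C2-C9 forms and N7-C8 forms. C2-N4 drops to a single bond, C9-C8 is a triple bond in the alkyne and a double bond in the product, and no bond breaks outright. The formal charges on N4 and N7 are gone in the product. The one group that is changed sits on C9, an atom that gains a bond. The trimethylsilyl member has silicon bonded directly to C9, with three methyl groups on the silicon. The 4-(trifluoromethyl)phenyl member has a benzene ring bonded to C9, with the trifluoromethyl group para to that bond and further off. Each product is a neutral bicycle of two five-membered rings sharing a nitrogen-nitrogen bond. One ring retains the carbonyl group; the other holds the new carbon-carbon double bond, with the changed group on its C9 end.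

The barriers are told in electronic energy, in the gas phase; a barrier means, for both members, the height above the separated molecules; both levels are asked on one set of geometries, optimised at B3LYP-D3(BJ)/def2-SVP; at 1.0 kcal/mol or less a gap counts as too close to call.

At M06-2X/def2-TZVP the barrier is 8.7 kcal/mol for the trimethylsilyl member and 11.0 kcal/mol for the 4-(trifluoromethyl)phenyl member: the trimethylsilyl member has the lower one, by 2.3 kcal/mol.

At ωB97M-V/def2-TZVP the calculation gives 7.8 kcal/mol for the trimethylsilyl member and 9.8 kcal/mol for the 4-(trifluoromethyl)phenyl member; the gap is 2.0 kcal/mol, and the lower barrier is the trimethylsilyl member's.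

From M06-2X/def2-TZVP to ωB97M-V/def2-TZVP the trimethylsilyl member's barrier moves by -0.9 kcal/mol and the 4-(trifluoromethyl)phenyl member's by -1.2 kcal/mol; the gap, the 4-(trifluoromethyl)phenyl member's barrier less the trimethylsilyl member's, goes from +2.3 kcal/mol to +2.0 kcal/mol: a move of 0.3 kcal/mol.

For the 79 pairs counted in this class, which 92 reactions make up, the median size of a barrier's move is 0.9 kcal/mol, that of a gap's move 0.2 kcal/mol; 0.3 kcal/mol or less holds for eight of ten gaps; of the 59 pairs whose gap is called at M06-2X/def2-TZVP, the order is kept at ωB97M-V/def2-TZVP by 59, turned round by none and too close to call for none; this pair is one of those counted.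

When a further pair of the class is taken up, the gap at ωB97M-V/def2-TZVP is estimated as the gap at M06-2X/def2-TZVP, plus or minus 0.3 kcal/mol in eight cases of ten; the barriers themselves move at least twice as far: 0.9 kcal/mol in the median against 0.2 kcal/mol; these numbers leave aside how near either level comes to the truth.

Here the gap moves by 0.3 kcal/mol and so lies within the 0.3 kcal/mol that eight of ten keep; and the order stands: the lower barrier is the trimethylsilyl member's at M06-2X/def2-TZVP and at ωB97M-V/def2-TZVP.

How often such an estimate holds was counted on some computed cases of the class; for further cases it may hold less often.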